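`C[C:2](=[CH2:7])/[CH:4]=[CH:5]\[CH:9]=[CH:10]/[C:11](F)=[CH2:1]`

A: C7 and C1 are the two chain ends in `C[C:2](=[CH2:7])/[CH:4]=[CH:5]\[CH:9]=[CH:10]/[C:11](F)=[CH2:1]>>C/[C:2]1=[CH:4]/[CH:5]=[CH:9]\[CH:10]=[C:11](\F)[CH2:1][CH2:7]1`, and both are methylene ends. C2, next to C7, carries a methyl group; C11, next to C1, carries a fluorine atom.

B: What must change between those ends?

A: C7-C1 forms, so a ring closes. C7-C2, C4-C5, C9-C10 and C11-C1 each drop to a single bond, while C2-C4, C5-C9 and C10-C11 each rise to a double bond. The drawn product has an eight-membered ring.

B: How is the step classed?

A: As drawn, from left to right, this step is an 8 pi electrocyclic ring closure of an octatetraene. The barrier is counted from the lowest conformer of the tetraene; the reactant end of the computed path is a coiled form of the chain that lies above that conformer, so a height counted from that end is smaller and is not the barrier of the reaction.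

B: Then how high is the barrier? Which kind of energy are we quoting, and from which starting point?

A: Let us fix the convention: unless something else is named, barriers are counted from the reactant at its lowest located minimum and given in electronic energy, in the gas phase, at ωB97M-V/def2-TZVP//B3LYP-D3(BJ)/def2-SVP. The calculation finds a barrier of 13.3 kcal/mol at ωB97M-V/def2-TZVP//B3LYP-D3(BJ)/def2-SVP in the gas phase, in electronic energy, above the reactant at its lowest located minimum.

B: What happens once zero-point energy enters?

A: The step then has a barrier of 13.0 kcal/mol at ωB97M-V/def2-TZVP//B3LYP-D3(BJ)/def2-SVP in the gas phase, in electronic energy with zero-point energy, above the reactant at its lowest located minimum. At B3LYP-D3(BJ)/def2-SVP in the gas phase, electronic energy with zero-point energy in place of electronic energy moves the barrier, counted from the reactant at its lowest located minimum, by 0.3 kcal/mol: the two values count as about the same.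

B: What exactly is the enthalpy of activation?

A: It is the heat taken up at constant pressure in going from the reactant to the transition state. This step has a barrier of 12.4 kcal/mol at ωB97M-V/def2-TZVP//B3LYP-D3(BJ)/def2-SVP in the gas phase, in enthalpy, above the reactant at its lowest located minimum. At B3LYP-D3(BJ)/def2-SVP in the gas phase, enthalpy in place of electronic energy moves the barrier, counted from the reactant at its lowest located minimum, by 0.9 kcal/mol: the two values count as about the same.

B: And the free energy?

A: The saddle point stands at a barrier of 14.6 kcal/mol at ωB97M-V/def2-TZVP//B3LYP-D3(BJ)/def2-SVP in the gas phase, in free energy (harmonic, 1 atm), above the reactant at its lowest located minimum. At B3LYP-D3(BJ)/def2-SVP in the gas phase, free energy (harmonic, 1 atm) in place of electronic energy raises the barrier, counted from the reactant at its lowest located minimum, by 1.3 kcal/mol.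

B: What about the treatment of the low modes?

A: That treatment brings a barrier of 13.8 kcal/mol at ωB97M-V/def2-TZVP//B3LYP-D3(BJ)/def2-SVP in the gas phase, in free energy (low modes after Grimme, 1 atm), above the reactant at its lowest located minimum. At B3LYP-D3(BJ)/def2-SVP in the gas phase, free energy (low modes after Grimme, 1 atm) in place of electronic energy moves the barrier, counted from the reactant at its lowest located minimum, by 0.5 kcal/mol: the two values count as about the same.

B: Now the standard state. What do the two treatments give there?

A: The harmonic treatment gives a barrier of 14.6 kcal/mol at ωB97M-V/def2-TZVP//B3LYP-D3(BJ)/def2-SVP in the gas phase, in free energy (harmonic, 1 M), above the reactant at its lowest located minimum. The Grimme treatment gives a barrier of 13.8 kcal/mol at ωB97M-V/def2-TZVP//B3LYP-D3(BJ)/def2-SVP in the gas phase, in free energy (low modes after Grimme, 1 M), above the reactant at its lowest located minimum.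

B: Does the count have a second starting point?

A: Yes, the end of the computed path. That start carries a barrier of 6.6 kcal/mol at ωB97M-V/def2-TZVP//B3LYP-D3(BJ)/def2-SVP in the gas phase, in electronic energy, above the minimum at the reactant end of the path.

B: Where does the step lead?

A: The step has a -27.6 kcal/mol reaction energy at ωB97M-V/def2-TZVP//B3LYP-D3(BJ)/def2-SVP in the gas phase, in electronic energy, between the minima at the two ends of the path. The step shows a -25.6 kcal/mol reaction energy at B3LYP-D3(BJ)/def2-SVP in the gas phase, in electronic energy, between the minima at the two ends of the path.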